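Which bonds change in the step `C[n:3]1[n:8][n:7][c:9](-c2ccccc2-c2ccccc2F)[n:1]1>>C[N-:3][N+:1]#[C:9]c1ccccc1-c1ccccc1F.[N:8]#[N:7]`, and what barrier does the calculation give for it?

On the reactant `C[n:3]1[n:8][n:7][c:9](-c2ccccc2-c2ccccc2F)[n:1]1`, a methyl group sits on N3 and an aryl group sits on C9, while N1, N7 and N8 carry no substituent. The aryl group is a phenyl ring joined to C9 through one ring carbon. The ring carbon next to that one bears a second phenyl ring, and this second ring has a fluorine on the carbon next to its own link. The step drawn here, read from left to right, is a loss of dinitrogen from a 2,5-disubstituted tetrazole to a nitrile imine.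

The tetrazole ring of the reactant has five members, four nitrogens and one carbon. Going round it from the methyl-bearing nitrogen, the atoms run N3, N8, N7, C9, N1 and back to N3. C9 has N7 and N1 as its ring neighbours, and N3 has N8 and N1. Two ring bonds break in this step: C9-N7 and N3-N8. N8 and N7 leave as a pair, joined by a triple bond in `N#N`, dinitrogen, which holds no other atom. The other product, `C[N-:3][N+:1]#[C:9]c1ccccc1-c1ccccc1F`, is an open chain with no ring left in its former tetrazole part. C9 bears the aryl group and a triple bond to N1; N1 bears a formal positive charge and a single bond to N3; N3 bears the methyl group and a formal negative charge. The two formal charges cancel, and the chain is neutral as a whole. The two phenyl rings and the fluorine take part in none of the bonds that change.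

Gas phase, electronic energies, barriers from the reactant at its lowest located minimum; the geometries come from B3LYP-D3(BJ)/def2-SVP. Between B3LYP/def2-SVP and B3LYP-D3(BJ)/def2-SVP this step's barrier moves by -0.5 kcal/mol: from 42.6 kcal/mol to 42.1 kcal/mol. Its class, 171 steps computed alike, has a median of -0.1 kcal/mol for that change, with eight of ten from -0.6 kcal/mol to +0.2 kcal/mol: this step lies inside that span. The class's median move, -0.1 kcal/mol, is small: what counts on a next step of this class computed alike is the allowance: the barrier at B3LYP/def2-SVP with the median added came within 0.5 kcal/mol of the barrier at B3LYP-D3(BJ)/def2-SVP in eight of ten or more of these steps. For this step too the sum came within the allowance: 42.5 kcal/mol, 0.4 kcal/mol from its barrier at B3LYP-D3(BJ)/def2-SVP; taken as it is, the barrier at B3LYP/def2-SVP misses that at B3LYP-D3(BJ)/def2-SVP by 0.5 kcal/mol; this step is itself among the 171 steps counted.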